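An aldehyde group and a methylene group bearing a hydroxyl group sit at the two ends of the reactant in `OC(O[CH2:8]O)[CH:1]=[O:6]>>OC1O[CH:8](O)[CH:1]1[OH:6]`. A carbon-carbon bond forms, a hydrogen-oxygen bond forms, a carbon-hydrogen bond breaks and a carbon-oxygen double bond becomes a single bond: this step and the other members of its class, steps that start from one molecule, taken from two public data sets and computed anew, share this pattern of bonds. The class takes in which changing bonds share an atom and leaves out all else in a structure; in size the members go up to 10 non-hydrogen atoms. The reactant is one open chain. C1 is the aldehyde carbon, double-bonded to O6 and bearing one hydrogen. Its neighbour, an unlabelled carbon, carries a hydroxyl group, one hydrogen and the ether oxygen of the chain. That oxygen is bonded to C8, which bears a hydroxyl group of its own and two hydrogens, one of them H8. Two atoms, the unlabelled carbon and the ether oxygen, lie between C1 and C8 along the chain. In the same step C8-H8 breaks, O6-H8 forms, C8-C1 forms and C1-O6 drops to a single bond. At the saddle point, the reacting atoms C8, H8, O6 and C1 form a ring of four atoms. The product is a ring of four atoms, closed by the new bond C8-C1 through the ether oxygen and the unlabelled carbon: C1 now bears a hydroxyl group made up of O6 and the former H8 and one hydrogen, and C8 bears one hydrogen beside its hydroxyl group. B3LYP-D3(BJ)/def2-SVP, gas phase, for energies, geometries and harmonic frequencies alike; in this class one molecule passes through the saddle point, and both barriers count from the minimum at the reactant end of the path. A barrier with zero-point energy is the electronic barrier plus the change in the energy that vibrations retain at absolute zero. This step's barrier: 87.3 kcal/mol in electronic energy, 83.7 kcal/mol with zero-point energy; the correction is -3.6 kcal/mol. Four in five of 96 counted steps of the class show a correction from -4.5 kcal/mol to -2.6 kcal/mol, median -3.5 kcal/mol; this step's correction lies inside that range. Taking 3.5 kcal/mol off the electronic barrier of each of these steps gave the one with zero-point energy to within 1.0 kcal/mol in at least four cases in five: the margin to keep. For this step the median correction gives 83.8 kcal/mol, the computed barrier 83.7 kcal/mol: a gap of 0.1 kcal/mol, inside the margin.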